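What can be trusted before any calculation is the drawing. The starting material is a five-membered cyclic sulfone. For the E-alkene path it is drawn as `O=[S:3]1(=O)[CH2:2][CH:8]=[CH:4][C@@H:7]1c1ncco1`, for the Z-alkene path as `O=[S:3]1(=O)[CH2:2][CH:8]=[CH:4][C@H:7]1c1ncco1`, and the two drawings differ in the configuration at C7 alone. They are mirror images, and either enantiomer can take either path. Sulfur S3 is bonded to two ring carbons: C2, a methylene end, and C7, which bears one hydrogen and the oxazole ring. C8 and C4 carry the ring's double bond, with C8 next to C2 and C4 next to C7.

Which bonds have to change? C2-S3 breaks and C7-S3 breaks, and sulfur dioxide leaves. C2-C8 rises to a double bond, C4-C7 rises to a double bond, and C8-C4 drops to a single bond. This list is common to both paths. Written out, the E-alkene path is `O=[S:3]1(=O)[CH2:2][CH:8]=[CH:4][C@@H:7]1c1ncco1>>O=[S:3]=O.c1coc(/[CH:7]=[CH:4]/[CH:8]=[CH2:2])n1` and the Z-alkene path is `O=[S:3]1(=O)[CH2:2][CH:8]=[CH:4][C@H:7]1c1ncco1>>O=[S:3]=O.c1coc(/[CH:7]=[CH:4]\[CH:8]=[CH2:2])n1`. What tells them apart is the double bond left between C7 and C4: an E-alkene on one path, a Z-alkene on the other.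

What should the oxazole ring do while the ring opens? The forecaster reasoned that it would swing outward and away from C2 on the E-alkene path and would begin to conjugate with the forming double bond. The forecaster reasoned that on the Z-alkene path the same ring would have to rotate inward toward the hydrogen on C2. That motion should force the ring to twist out of conjugation or to accept a close contact with the other terminus, and either effect should add to the barrier. The forecaster expected that the E-alkene path would have the lower barrier, and it expected a clear gap between the two paths.

Now the barriers. What follows is electronic energy at ωB97M-V/def2-TZVP on geometries from B3LYP-D3(BJ)/def2-SVP in the gas phase wherever nothing else is named, with each barrier counted from the reactant at its lowest located minimum. The blind forecast that the E-alkene path would have the lower barrier holds: the barrier in electronic energy above the reactant at its lowest located minimum at ωB97M-V/def2-TZVP//B3LYP-D3(BJ)/def2-SVP in the gas phase on the E-alkene path, 29.0 kcal/mol, is lower than that on the Z-alkene path, 32.5 kcal/mol. The blind forecast of 4.0 kcal/mol for the gap by which the E-alkene path would lie below the other, both barriers taken in electronic energy above the reactant at its lowest located minimum at ωB97M-V/def2-TZVP//B3LYP-D3(BJ)/def2-SVP in the gas phase, came out 0.5 kcal/mol too large, which counts as a hit.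

What does a barrier leave open? It leaves open what the bonds are doing at the top, and that has to be asked path by path. By bond order is meant the Wiberg bond order in the IAO basis, at B3LYP-D3(BJ)/def2-SVP. The E-alkene saddle point shows 2.12 Å for C2-S3 and 2.45 Å for C7-S3 at the E-alkene transition state. There C2-S3 has made 38% of its change in bond order, and C7-S3 has made 61% of its change in bond order. C7-S3 is further along than C2-S3 at the E-alkene transition state. The Z-alkene saddle point shows 2.19 Å for C2-S3 and 2.49 Å for C7-S3 at the Z-alkene transition state. There C2-S3 has made 44% of its change in bond order, and C7-S3 has made 64% of its change in bond order. Where do these structures stand on the way from reactant to products? The transition state is central in both paths.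

What is the standing of the two paths? The E-alkene path is favoured over the Z-alkene path, of the paths computed. In figures, the barrier in electronic energy above the reactant at its lowest located minimum at ωB97M-V/def2-TZVP//B3LYP-D3(BJ)/def2-SVP in the gas phase of the Z-alkene path lies 3.5 kcal/mol above that of the E-alkene path. A sceptic asks next what the geometry's own method gives. The barrier in electronic energy above the reactant at its lowest located minimum at B3LYP-D3(BJ)/def2-SVP in the gas phase on the E-alkene path, 14.6 kcal/mol, is lower than that on the Z-alkene path, 16.5 kcal/mol.

And once the molecules are apart? Here the calculation has a reaction energy on the E-alkene path of 10.9 kcal/mol in electronic energy between the separate, relaxed molecules of the two sides at ωB97M-V/def2-TZVP//B3LYP-D3(BJ)/def2-SVP in the gas phase. Beside it stands a reaction energy on the Z-alkene path of 11.9 kcal/mol in electronic energy between the separate, relaxed molecules of the two sides at ωB97M-V/def2-TZVP//B3LYP-D3(BJ)/def2-SVP in the gas phase.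

What separates the two saddle points? Take the bond to the methylene end. The share of its change in bond order that C2-S3 has made at the E-alkene transition state, 38%, is smaller than that at the Z-alkene transition state, 44%. For the bond to the carbon bearing the oxazole ring, the share of its change in bond order that C7-S3 has made at the E-alkene transition state, 61%, and that at the Z-alkene transition state, 64%, are about the same.

And the C2-S3 distance at the transition state: does it go along with the barrier here?

In this pair the lower barrier in electronic energy above the reactant at its lowest located minimum at ωB97M-V/def2-TZVP//B3LYP-D3(BJ)/def2-SVP in the gas phase goes with the shorter C2-S3 distance at the transition state.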